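`C/[N+:5]([CH2-:2])=[CH:7]/C.CC(=O)[C:9]#[CH:6]`

Five atoms carry the whole change: C2, N5 and C7 of `C/[N+:5]([CH2-:2])=[CH:7]/C`, and C6 and C9 of `CC(=O)[C:9]#[CH:6]`. At the saddle point these reacting atoms form a ring of five.

What do the drawn structures ask of each bond? In the first partner, N5 bears the positive charge, a methyl group and the methylene end C2, which bears the negative charge. N5 is drawn with a double bond to C7, and C7 carries a methyl group. In the other partner, C9 bears the acetyl group and is triply bonded to C6, the end of the alkyne that carries a hydrogen. C7-C6 forms and C2-C9 forms. C7-N5 drops to a single bond, and C6-C9 drops to a double bond. The product is `CC(=O)[C:9]1=[CH:6][C@H:7](C)[N:5](C)[CH2:2]1`, in which both formal charges are gone and C7 is a stereocentre.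

Where was this saddle point located? It was optimised, like the minima on both sides of it, at B3LYP-D3(BJ)/def2-SVP in the gas phase. The other levels enter as single points on those structures. Before any energy is named, its convention is fixed: what follows is electronic energy at B3LYP-D3(BJ)/def2-SVP in the gas phase wherever nothing else is named, with each barrier counted from the complex of the two partners.

How high is the barrier, and how does the number depend on the level named beside it? The shifts come before the barriers themselves, starting with the level that keeps the name of the method and changes the basis set.

What does that change of basis set do? In the calculation, going from B3LYP-D3(BJ)/def2-SVP to B3LYP-D3(BJ)/def2-TZVP//B3LYP-D3(BJ)/def2-SVP, in electronic energy in the gas phase, moves the barrier, counted from the complex of the two partners, by 0.2 kcal/mol, which counts as about the same.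

What happens at the next level, which differs in both parts of its name? Here going from B3LYP-D3(BJ)/def2-SVP to M06-2X/6-311+G(d,p)//B3LYP-D3(BJ)/def2-SVP, in electronic energy in the gas phase, moves the barrier, counted from the complex of the two partners, by 0.9 kcal/mol, which counts as about the same.

And at the remaining level? For this saddle point, going from B3LYP-D3(BJ)/def2-SVP to ωB97X-D/def2-TZVP//B3LYP-D3(BJ)/def2-SVP, in electronic energy in the gas phase, raises the barrier, counted from the complex of the two partners, by 1.4 kcal/mol.

Which barriers stand behind these shifts? Computed in the same order of levels, the barrier in electronic energy above the complex of the two partners in the gas phase, always with the saddle point and the minima on both sides as optimised at B3LYP-D3(BJ)/def2-SVP, comes to 1.1 kcal/mol at B3LYP-D3(BJ)/def2-SVP, 1.4 kcal/mol at B3LYP-D3(BJ)/def2-TZVP, 2.0 kcal/mol at M06-2X/6-311+G(d,p) and 2.5 kcal/mol at ωB97X-D/def2-TZVP.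

What of the energy set free once the two new bonds are closed? At the geometry's own level the step has a reaction energy of -76.5 kcal/mol in electronic energy between the minima at the two ends of the path at B3LYP-D3(BJ)/def2-SVP in the gas phase. Next stands a reaction energy of -71.2 kcal/mol in electronic energy between the minima at the two ends of the path at B3LYP-D3(BJ)/def2-TZVP//B3LYP-D3(BJ)/def2-SVP in the gas phase. The third level yields a reaction energy of -76.9 kcal/mol in electronic energy between the minima at the two ends of the path at M06-2X/6-311+G(d,p)//B3LYP-D3(BJ)/def2-SVP in the gas phase. The series closes with a reaction energy of -81.5 kcal/mol in electronic energy between the minima at the two ends of the path at ωB97X-D/def2-TZVP//B3LYP-D3(BJ)/def2-SVP in the gas phase.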